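In `ClC(Cl)(Cl)[C:8](=[NH:6])[O:2][CH2:4]/[CH:3]=[CH:1]/c1ccoc1>>ClC(Cl)(Cl)[C:8]([NH:6][C@H:1](c1ccoc1)[CH:3]=[CH2:4])=[O:2]`, the bond N6-C1 has to be made and the bond O2-C4 has to be broken. N6 starts out doubly bonded to C8, and O2 links C8 to the methylene carbon C4. C3 and C1 share a double bond, and C1 carries the furan ring. The trichloromethyl group stays on C8 throughout.

What else has to change in the drawing? C8-O2 rises to a double bond and N6-C8 drops to a single bond. On the carbon chain, C4-C3 rises to a double bond and C3-C1 drops to a single bond. The product has N6 bonded to C1, and C1 also holds the furan ring and C3. The step drawn here, read from left to right, is a [3,3]-sigmatropic rearrangement of an allylic imidate to an amide (the Overman type).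

Where does the geometry of this step come from? The saddle point and the minima on both sides were optimised at B3LYP-D3(BJ)/def2-SVP. At the saddle point the reacting atoms form a ring of six atoms, in a chair shape. Each further level is a single point on those same structures.

Three questions are now open. Which way, and by how much, does the barrier differ at each further level? What height does each level give? And what reaction energy does each level give? Unless something else is named, barriers are counted from the reactant at its lowest located minimum and given in electronic energy, in the gas phase, at B3LYP-D3(BJ)/def2-SVP.

Take the shifts first, one name of a functional after another, with the basis sets in turn. The first single point carries the name that the geometry's own level carries. Set against B3LYP-D3(BJ)/def2-SVP, B3LYP/6-31G(d)//B3LYP-D3(BJ)/def2-SVP raises the barrier, counted from the reactant at its lowest located minimum, by 2.7 kcal/mol; both barriers are in electronic energy in the gas phase.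

The second name comes with two basis sets. Set against B3LYP-D3(BJ)/def2-SVP, M06-2X/6-311+G(d,p)//B3LYP-D3(BJ)/def2-SVP raises the barrier, counted from the reactant at its lowest located minimum, by 7.2 kcal/mol; both barriers are in electronic energy in the gas phase. With the other basis set, set against B3LYP-D3(BJ)/def2-SVP, M06-2X/def2-TZVP//B3LYP-D3(BJ)/def2-SVP raises the barrier, counted from the reactant at its lowest located minimum, by 8.5 kcal/mol; both barriers are in electronic energy in the gas phase.

The third name also comes with two basis sets. Set against B3LYP-D3(BJ)/def2-SVP, PBE0-D3(BJ)/def2-SVP//B3LYP-D3(BJ)/def2-SVP raises the barrier, counted from the reactant at its lowest located minimum, by 4.7 kcal/mol; both barriers are in electronic energy in the gas phase. With its other basis set, set against B3LYP-D3(BJ)/def2-SVP, PBE0-D3(BJ)/def2-TZVP//B3LYP-D3(BJ)/def2-SVP raises the barrier, counted from the reactant at its lowest located minimum, by 2.8 kcal/mol; both barriers are in electronic energy in the gas phase.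

How high, then, is the barrier at each level? In the calculation, keeping the structures of the saddle point and of the minima on both sides as B3LYP-D3(BJ)/def2-SVP gave them, the barrier in electronic energy above the reactant at its lowest located minimum in the gas phase is 29.2 kcal/mol at B3LYP-D3(BJ)/def2-SVP, 31.9 kcal/mol at B3LYP/6-31G(d), 36.4 kcal/mol at M06-2X/6-311+G(d,p), 37.7 kcal/mol at M06-2X/def2-TZVP, 33.9 kcal/mol at PBE0-D3(BJ)/def2-SVP and 32.0 kcal/mol at PBE0-D3(BJ)/def2-TZVP.

The last question concerns the two ends of the step, the amide against the imidate. The geometry's own level yields a -14.6 kcal/mol reaction energy in electronic energy between the reactant and the product, each at its lowest located minimum at B3LYP-D3(BJ)/def2-SVP in the gas phase. Its companion single point yields a -10.5 kcal/mol reaction energy in electronic energy between the reactant and the product, each at its lowest located minimum at B3LYP/6-31G(d)//B3LYP-D3(BJ)/def2-SVP in the gas phase.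

The second name, in its two basis sets, comes with a -12.7 kcal/mol reaction energy in electronic energy between the reactant and the product, each at its lowest located minimum at M06-2X/6-311+G(d,p)//B3LYP-D3(BJ)/def2-SVP in the gas phase and a -11.4 kcal/mol reaction energy in electronic energy between the reactant and the product, each at its lowest located minimum at M06-2X/def2-TZVP//B3LYP-D3(BJ)/def2-SVP in the gas phase.

The third name, in its two basis sets, comes with a -15.4 kcal/mol reaction energy in electronic energy between the reactant and the product, each at its lowest located minimum at PBE0-D3(BJ)/def2-SVP//B3LYP-D3(BJ)/def2-SVP in the gas phase and a -13.4 kcal/mol reaction energy in electronic energy between the reactant and the product, each at its lowest located minimum at PBE0-D3(BJ)/def2-TZVP//B3LYP-D3(BJ)/def2-SVP in the gas phase.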